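Start with what hangs on the reacting atoms in `[H]/N=[C:6](/N)[CH:9](C)[C:4](O)=[O:7]`. C9 is a saturated carbon that carries a methyl group and one hydrogen. On one side it is bonded to C6, the carbon of an amidine unit with an imine nitrogen and an amino nitrogen on it. On the other side it is bonded to C4, the carboxyl carbon, which bears a hydroxyl group and the doubly bonded oxygen O7. In the product `[H]/N=[C:6](/N)[O:7]/[C:4](O)=[CH:9]/C` the amidine carbon is attached to O7. The bond C6-O7 forms and the bond C9-C6 breaks. As drawn, C9-C4 rises to a double bond and C4-O7 drops to a single bond. The reacting atoms C6, C9, C4 and O7 make a ring of four atoms at the transition state, and the drawn reaction contains no second molecule.

From these structures alone a forecaster tried to picture the course. The forecaster reasoned that the two nitrogens on C6 could steady positive charge there, so that C6 should tolerate a partial bond to O7 while still bound to C9. It therefore expected O7 to reach C6 first, with the cleavage at C9 expected to trail and to finish past the top. The forecaster pictured this as a passage in two stages over one transition state. It expected that transition state to be central, since bond making should be advanced there while bond breaking should be only partial. The forecaster judged that a four-membered ring and a weakly nucleophilic carbonyl oxygen should make the step costly, and it guessed a barrier accordingly.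

Now follow the calculated path from the acid end. Two conventions are needed: by bond order is meant the Wiberg bond order in the IAO basis, and the level is B3LYP-D3(BJ)/def2-SVP in the gas phase and the energies are given in electronic energy, unless something else is named; a barrier is counted from the minimum at the reactant end of the path.

The place to look is the triangle of C9, C6 and O7, where the amidine carbon has one old partner and one new one. On the reactant side of the top, at 26% of the stretch of the path in which the bonds change the electronic energy at B3LYP-D3(BJ)/def2-SVP in the gas phase is 54.4 kcal/mol above the minimum at the reactant end of the path, with C6-O7 at 2.22 Å (bond order 0.07), C9-C6 at 2.00 Å (0.69).

Where does the top of the hill lie? In the calculation the transition state comes at 59% of the stretch of the path in which the bonds change. As to its position, the blind forecast that the transition state would be central holds: judged by how far the bond changes have come, the transition state is central.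

How high is it? The path's own summit corresponds to a barrier in electronic energy above the minimum at the reactant end of the path at B3LYP-D3(BJ)/def2-SVP in the gas phase that comes to 74.9 kcal/mol. A single-point energy on the same geometry yields a barrier in electronic energy above the minimum at the reactant end of the path at ωB97M-V/def2-TZVP//B3LYP-D3(BJ)/def2-SVP in the gas phase that comes to 79.4 kcal/mol. On the height, then: the blind forecast of 48.0 kcal/mol for the barrier in electronic energy above the minimum at the reactant end of the path at B3LYP-D3(BJ)/def2-SVP in the gas phase came out 26.9 kcal/mol too low.

Which of the two bonds at C6 moves when? The midpoints of the two changes answer this: C9-C6 is half changed at 46% of the stretch of the path in which the bonds change, whereas C6-O7 is half changed at 69% of that stretch. The blind forecast that C6-O7 would change before C9-C6 along the path does not hold: along the path C6-O7 lags behind C9-C6.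

What about the profile as a whole? The forecast that the path would run in two stages does not hold: the path has a single stage.

Finally, look at the same three atoms close to the product end, where the amidine carbon is settling onto oxygen: at 97% of the stretch of the path in which the bonds change the electronic energy at B3LYP-D3(BJ)/def2-SVP in the gas phase is 44.6 kcal/mol above the minimum at the reactant end of the path, with C6-O7 at 1.54 Å (bond order 0.81), C9-C6 at 2.53 Å (0.02).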